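Two bonds have to be made in `C=C[C:3]#[N+:5][O-:8].FC(F)(F)Oc1cccc([CH:6]=[O:2])c1>>C=C[C:3]1=[N:5][O:8][C@H:6](c2cccc(OC(F)(F)F)c2)[O:2]1`: C3-O2 and O8-C6. Nothing is drawn as breaking outright, yet O2-C6 drops to a single bond, and C3-N5 is drawn triple on the left and double on the right.

The step drawn here, read from left to right, is a 1,3-dipolar cycloaddition of a nitrile oxide to a carbonyl group.

Let us read the partners off the board. C3 carries the vinyl group, and N5 stands between C3 and O8. C6 is the aldehyde carbon, bonded to O2 and to a benzene ring that bears the trifluoromethoxy group. On the right, C3, N5, O8, C6 and O2 lie in one ring of five atoms, and C3 still bears the vinyl group.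

At the saddle point the reacting atoms form a ring of five atoms. That saddle point and the minima on both sides are optimised at B3LYP-D3(BJ)/def2-SVP, and every other level we write up is a single point on those geometries. What does each level do to the barrier? How high does the barrier stand at each? And what becomes of the reaction energy?

We fix our convention now: barriers are counted from the complex of the two partners; unless something else is named they are given in electronic energy, in the gas phase, at B3LYP-D3(BJ)/def2-SVP.

We start on the same basis set and take the dispersion term off. In the calculation, at B3LYP-D3(BJ)/def2-SVP, in electronic energy, the D3(BJ) dispersion term moves the barrier, counted from the complex of the two partners, by 0.9 kcal/mol, which counts as about the same. Next we change functional and basis set in one move. Here the calculation finds that, set against B3LYP-D3(BJ)/def2-SVP, PBE0-D3(BJ)/def2-TZVP//B3LYP-D3(BJ)/def2-SVP lowers the barrier, counted from the complex of the two partners, by 2.1 kcal/mol, both in electronic energy in the gas phase. A third functional on a third basis set is the last line on the board. For this one, the computed result is that, set against B3LYP-D3(BJ)/def2-SVP, ωB97X-D/6-311+G(d,p)//B3LYP-D3(BJ)/def2-SVP raises the barrier, counted from the complex of the two partners, by 2.2 kcal/mol, both in electronic energy in the gas phase.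

With the shifts written down, we ask for the barriers themselves, in the same order. As computed, with the saddle point and the minima on both sides kept as optimised at B3LYP-D3(BJ)/def2-SVP, the barrier in electronic energy above the complex of the two partners in the gas phase comes to 18.2 kcal/mol at B3LYP-D3(BJ)/def2-SVP, 17.3 kcal/mol at B3LYP/def2-SVP, 16.1 kcal/mol at PBE0-D3(BJ)/def2-TZVP and 20.4 kcal/mol at ωB97X-D/6-311+G(d,p).

Now the reaction energies, in that order once more. The calculation gives a -19.3 kcal/mol reaction energy in electronic energy between the minima at the two ends of the path at B3LYP-D3(BJ)/def2-SVP in the gas phase. Beside it we write a -21.1 kcal/mol reaction energy in electronic energy between the minima at the two ends of the path at B3LYP/def2-SVP//B3LYP-D3(BJ)/def2-SVP in the gas phase. The third entry on the board is a -28.0 kcal/mol reaction energy in electronic energy between the minima at the two ends of the path at PBE0-D3(BJ)/def2-TZVP//B3LYP-D3(BJ)/def2-SVP in the gas phase. We close the column with a -24.9 kcal/mol reaction energy in electronic energy between the minima at the two ends of the path at ωB97X-D/6-311+G(d,p)//B3LYP-D3(BJ)/def2-SVP in the gas phase.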